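Start with the drawing: `C=CC[N:5]=[N+:4]=[N-:7].C=CC(=O)[CH:6]=[CH2:2]>>C=CC[N:5]1[N:4]=[N:7][CH2:2][C@H:6]1C(=O)C=C`. The azide nitrogen N5 carries the allyl group, and N7, at the other end of the azide, carries no group at all. On the alkene side, C6 bears the carbonyl with its second vinyl group, and C2 is a bare methylene end. N5-C6 is one new bond and N7-C2 is the other. C6-C2 drops to a single bond, and so does N5-N4. The product holds one five-membered ring of three nitrogens and two carbons.

As drawn, from left to right, this step is a 1,3-dipolar cycloaddition of an azide to an alkene.

Before any numbers, a forecaster looked at those structures. The forecaster reasoned that the carbonyl would activate the alkene by lowering its acceptor orbital. It expected a lower barrier here than for an unactivated alkene. The forecaster reasoned that electronic energy would miss the entropic cost of making one molecule from two. From the structures one would also expect a clearly exothermic step, since two strong sigma bonds would replace one alkene pi bond and part of the azide's pi bonding.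

Now for the figures a chemist has to read. Unless something else is named, barriers are counted from the separated molecules and given in electronic energy, in the gas phase, at ωB97M-V/def2-TZVP//B3LYP-D3(BJ)/def2-SVP. Counted that way, the calculation arrives at a 16.8 kcal/mol barrier above the separated molecules, in electronic energy at ωB97M-V/def2-TZVP//B3LYP-D3(BJ)/def2-SVP in the gas phase. The blind forecast of 18.5 kcal/mol for the barrier in electronic energy above the separated molecules at ωB97M-V/def2-TZVP//B3LYP-D3(BJ)/def2-SVP in the gas phase turned out 1.7 kcal/mol too high, which counts as a hit.

That is the bare figure, and the other kinds of energy come one at a time. With zero-point energy the climb stands at an 18.1 kcal/mol barrier above the separated molecules, in electronic energy with zero-point energy at ωB97M-V/def2-TZVP//B3LYP-D3(BJ)/def2-SVP in the gas phase. The enthalpy of activation is the heat it takes, at constant pressure, to bring the starting molecules up to the transition state. Here the enthalpy figure is a 17.4 kcal/mol barrier above the separated molecules, in enthalpy at ωB97M-V/def2-TZVP//B3LYP-D3(BJ)/def2-SVP in the gas phase. Free energy comes to a 31.2 kcal/mol barrier above the separated molecules, in free energy (harmonic, 1 atm) at ωB97M-V/def2-TZVP//B3LYP-D3(BJ)/def2-SVP in the gas phase. The low modes after Grimme give a 31.6 kcal/mol barrier above the separated molecules, in free energy (low modes after Grimme, 1 atm) at ωB97M-V/def2-TZVP//B3LYP-D3(BJ)/def2-SVP in the gas phase. Changing the standard state gives a 29.3 kcal/mol barrier above the separated molecules, in free energy (harmonic, 1 M) at ωB97M-V/def2-TZVP//B3LYP-D3(BJ)/def2-SVP in the gas phase. With the low modes after Grimme and that same standard state, the figure is a 29.7 kcal/mol barrier above the separated molecules, in free energy (low modes after Grimme, 1 M) at ωB97M-V/def2-TZVP//B3LYP-D3(BJ)/def2-SVP in the gas phase.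

Then there is the question of where the count begins. The two partners also form a complex, a starting point of its own, and from it the calculation reaches a 21.8 kcal/mol barrier above the complex of the two partners, in electronic energy at ωB97M-V/def2-TZVP//B3LYP-D3(BJ)/def2-SVP in the gas phase. From that same complex, free energy shows a 25.4 kcal/mol barrier above the complex of the two partners, in free energy (harmonic, 1 atm) at ωB97M-V/def2-TZVP//B3LYP-D3(BJ)/def2-SVP in the gas phase. Counted from the complex of the two partners the barrier in electronic energy at B3LYP-D3(BJ)/def2-SVP in the gas phase is 7.8 kcal/mol higher than counted from the separated molecules. The depth of the complex is no sharp number here: in a double-zeta basis close partners borrow each other's basis functions, and that lowers both the complex and the transition state by a few kcal/mol against the separated molecules.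

Last comes where the step leads. The path ends with a -26.3 kcal/mol reaction energy between the minima at the two ends of the path, in electronic energy at ωB97M-V/def2-TZVP//B3LYP-D3(BJ)/def2-SVP in the gas phase. The same two minima show a -20.5 kcal/mol reaction energy between the minima at the two ends of the path, in electronic energy at B3LYP-D3(BJ)/def2-SVP in the gas phase. The two sides stand apart by a -31.3 kcal/mol reaction energy between the separate, relaxed molecules of the two sides, in electronic energy at ωB97M-V/def2-TZVP//B3LYP-D3(BJ)/def2-SVP in the gas phase. The blind forecast of -30.0 kcal/mol for the reaction energy in electronic energy between the separate, relaxed molecules of the two sides at ωB97M-V/def2-TZVP//B3LYP-D3(BJ)/def2-SVP in the gas phase turned out 1.3 kcal/mol too high, which counts as a hit.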